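`CC1(C)Oc2ccc(C#N)cc2[C@@H](C[C:2](C)=[O:1])[C@H]1O.[RuH:3]<-1<-2<-3<-4<-5<-6([O]CC[NH:5]6C)<-[cH]6[c]1(C)[cH]5[c]2([cH]3[c]46C)C`

Directly beside Ru3 sit the hydride H3 and the amine nitrogen N5, which holds its proton H5 and a methyl group. The partner molecule brings a methyl ketone, the C2-O1 carbonyl, on a side chain of a bicyclic frame that also carries a nitrile and a ring hydroxyl. Here is the step: `CC1(C)Oc2ccc(C#N)cc2[C@@H](C[C:2](C)=[O:1])[C@H]1O.[RuH:3]<-1<-2<-3<-4<-5<-6([O]CC[NH:5]6C)<-[cH]6[c]1(C)[cH]5[c]2([cH]3[c]46C)C>>CC1(C)Oc2ccc(C#N)cc2[C@@H](C[C@H:2](C)[OH:1])[C@H]1O.[Ru:3]<-1<-2<-3<-4<-56([N:5](CC[O]6)C)<-[cH]6[c]5(C)[cH]4[c]1([cH]2[c]63C)C`. What happens here is the reduction of a carbonyl group by a ruthenium hydride and the amine bound beside it. By the drawing, C2-H3 and O1-H5 form while Ru3-H3 and N5-H5 break. The origin of both geometries and energies is the neural network potential OrbMol v2. In the starting complex Ru3 holds mesitylene and an amino alkoxide. At the start and at the end the two molecules lie together as one complex.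

The forecaster was given the drawing, the kind of step, the method and a note on the starting form, and no number. The forecaster reasoned that the ketone could take H3 and H5 together across one six-membered ring. It judged that the electron-rich mesitylene and the short alkoxide arm would push density onto Ru3 and make H3 more hydridic, which would lower the barrier. It saw the substrate working against this, reasoning that C2 was an unactivated aliphatic ketone carbon, only moderately electrophilic and somewhat crowded by the bicyclic framework. It expected the start to be a hydrogen-bonded encounter complex with O1 already engaging H5, and it reasoned that counting from that minimum removed the entropy penalty and left a modest barrier. The forecaster also expected a concerted but asynchronous step, with the hydride leading and the proton lagging. It judged that H3 would have left Ru3 only slightly at the transition state, while the forming bond to C2 stayed long.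

On to the calculation. Take the ring of Ru3, H3, C2, O1, H5 and N5 as the frame for what follows. At the saddle point the hydride lies nearer to carbon than to the metal but still bridges both, and the proton is on the move. C2-H3 is 1.23 Å at the saddle point, and Ru3-H3 measures 1.95 Å in the transition state. At the transition state N5-H5 measures 1.14 Å, and at the transition state O1-H5 measures 1.39 Å. At the saddle point Ru3-N5 is 2.12 Å, and O1-C2 is 1.33 Å at the transition state. The angle Ru3-H3-C2 is 147° in the transition state, and the angle N5-H5-O1 measures 169° in the transition structure. No bond lengths are given for the start and the end, as too few were checked.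

Energies next. OrbMol v2 approximates ωB97M-V/def2-TZVPD, and a small network trained at that level on like steps corrected the electronic energies. Zero-point energy is not part of the electronic energies, and a hydrogen moves in this step. The scale is gas-phase electronic energy, from the first minimum. The step has to clear a 15.4 kcal/mol barrier. The barrier counts from one conformer and arrangement of the partners, and a lower one is not ruled out. The end lies at 0.3 kcal/mol against the start, which counts as level. A stop on the way, at an ion pair in which only the hydride has moved, is not ruled out by this method, and it would mean a second saddle point.

Now the verdicts on the forecast. The guess for the barrier, 9.0 kcal/mol, turned out 6.4 kcal/mol too low. The guess for C2-H3 at the saddle point, 1.60 Å, was 0.37 Å too long, and on Ru3-H3 at the transition state the forecaster said 1.72 Å, which is 0.23 Å too short.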